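The forecaster saw the drawing of the step, the bonds that change, the level and the medium, and it saw no computed number. The step as drawn is `Brc1ccc([CH2:2][C:8](=[O:7])[N-:1][Cl:5])cc1>>Brc1ccc([CH2:2][N:1]=[C:8]=[O:7])cc1.[Cl-:5]`. As drawn, from left to right, this step is a Hofmann rearrangement of an N-haloamide anion to an isocyanate and a halide ion.

Start with the drawing. C8 is double-bonded to O7 and also carries N1. N1 carries Cl5 and the formal negative charge. The para-bromobenzyl group is attached to C8 through its methylene carbon C2. On the drawn bonds, C2-N1 forms, C2-C8 breaks and N1-Cl5 breaks, so chlorine leaves as chloride. On the product side C8 sits between N1 and O7, with a double bond to each.

The forecaster reasoned that the lone pair on N1 should push out chloride and push C2 across. It thought that a benzylic carbon should migrate easily because the ring could spread the partial positive charge on the bridging carbon. It assumed that the distant bromine should slow this only slightly. It argued that the polar medium should help the departing chloride and lower the barrier. The forecaster inferred a figure for the barrier from these points.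

The geometry came next. The forecaster pictured C2 roughly equidistant from C8 and N1 in the bridge. It expected C2-C8 to be somewhat shorter than C2-N1 because it mistakenly thought that carbon-carbon single bonds should start shorter, when they are normally longer than carbon-nitrogen single bonds. The forecaster reasoned that a strongly exothermic step should pull the migration toward the reactant side. It expected the loss of chloride to be advanced by then. The forecaster judged that these two tendencies would weigh out to a central transition state.

Now to the calculation. Barriers are counted from the minimum at the reactant end of the path; unless something else is named they are given in enthalpy, in a conductor-like polarizable continuum model of water, at ωB97M-V/def2-TZVP//B3LYP-D3(BJ)/ma-def2-SVP (with p functions on hydrogen); the geometries were optimised in that medium too. The saddle point of this step has a single imaginary frequency of 454i cm-1. The climb to it comes out as a barrier in enthalpy above the minimum at the reactant end of the path at ωB97M-V/def2-TZVP//B3LYP-D3(BJ)/ma-def2-SVP (with p functions on hydrogen) in a conductor-like polarizable continuum model of water that comes to 20.3 kcal/mol. The blind forecast of 23.0 kcal/mol for the barrier in enthalpy above the minimum at the reactant end of the path at ωB97M-V/def2-TZVP//B3LYP-D3(BJ)/ma-def2-SVP (with p functions on hydrogen) in a conductor-like polarizable continuum model of water came out 2.7 kcal/mol too high.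

On to the carbon skeleton. The reactant shows a C2-C8 distance of 1.55 Å at the reactant end of the path, and the saddle point shows a C2-C8 distance of 1.76 Å at the transition state. The forecast of 1.95 Å for C2-C8 came out 0.19 Å too long.

Turning to the new bond, the calculation has a C2-N1 distance of 1.45 Å at the product end of the path and a C2-N1 distance of 2.13 Å at the transition state. The forecast of 2.05 Å for C2-N1 came out 0.08 Å too short, which counts as a hit.

The nitrogen-chlorine bond has an N1-Cl5 distance of 1.82 Å at the reactant end of the path and an N1-Cl5 distance of 2.44 Å at the transition state. By bond order is meant the Wiberg bond order in the IAO basis, by charge the IAO charge, at B3LYP-D3(BJ)/ma-def2-SVP (with p functions on hydrogen). The chlorine atom carries a charge of -0.15 e on Cl5 at the reactant end of the path and a charge of -0.72 e on Cl5 at the transition state. The nitrogen atom carries a charge of -0.54 e on N1 at the reactant end of the path and a charge of -0.34 e on N1 at the transition state.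

How far has each bond come at the saddle point? The structure there has C2-N1 with a bond order of 0.25, C2-C8 with a bond order of 0.55 and N1-Cl5 with a bond order of 0.32. Around C8 it has C8-N1 with a bond order of 1.75 and O7-C8 with a bond order of 1.60. C2-N1 has covered 24% of the way to its product bond order, and C2-C8 has covered 40% of the way to its product bond order. N1-Cl5 has covered 66% of the way to its product bond order. The three forming and breaking bonds have made 43% of their change in bond order on average. The blind forecast that the transition state would be central holds: the saddle point is central.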